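Look first at what sits where in the two molecules, `[CH:1]#[N+:4][CH2-:6]` and `CCOC(=O)[CH:8]=[C:7](C)C`. In the first, N4 stands between two carbons: C1 bears a single hydrogen, and C6 is a methylene end with the formal negative charge. In the second, C8 bears the ester group and one hydrogen, and C7 next to it bears two methyl groups. You can see that the two ends of the alkene carry different groups, and that the two carbon ends of the first molecule differ too.

How can these two meet? Two orientations are open. One is path 1: `[CH:1]#[N+:4][CH2-:6].CCOC(=O)[CH:8]=[C:7](C)C>>CCOC(=O)[C@H:8]1[CH:1]=[N:4][CH2:6][C:7]1(C)C`. Here C1 bonds to C8 and C6 bonds to C7. The other is path 2: `[CH:1]#[N+:4][CH2-:6].CCOC(=O)[CH:8]=[C:7](C)C>>CCOC(=O)[C@H:8]1[CH2:6][N:4]=[CH:1][C:7]1(C)C`. Here C1 bonds to C7 and C6 bonds to C8. Follow the labels and you see the difference: on path 1 the methylene end goes onto the carbon with the two methyl groups, and on path 2 it goes onto the carbon with the ester group. Each product holds a five-membered ring. On both paths the C7-C8 double bond drops to a single bond, and the C1-N4 triple bond drops to a double bond.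

What would you expect from this? The forecaster reasoned, probably mistakenly, that C6 would be the nucleophilic end of the dipole and C1 the electrophilic end; in a nitrile ylide like this one the nucleophilic end is usually the nitrile carbon, C1. It thought that the ester group would polarize the alkene and make C7 the electron-poor carbon. On path 1 that should mean a conjugate addition of C6 to C7, with the ester group stabilizing the partial negative charge that would build at C8. On path 2 C6 would attack against this polarization, and the charge left at C7 could not spread into the ester group. The forecaster judged that the two methyl groups on C7 would cost path 1 only a moderate penalty. The forecaster expected that path 1 would have the lower barrier, and it guessed a size for the gap.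

Energies are given in electronic energy at ωB97M-V/def2-TZVP//B3LYP-D3(BJ)/def2-SVP in the gas phase and a barrier is counted from the separated molecules, unless something else is named. The blind forecast that path 1 would have the lower barrier does not hold: the barrier in electronic energy above the separated molecules at ωB97M-V/def2-TZVP//B3LYP-D3(BJ)/def2-SVP in the gas phase on path 2, 4.9 kcal/mol, is lower than that on path 1, 7.9 kcal/mol. The blind forecast of 2.5 kcal/mol for the gap by which path 1 would lie below the other, both barriers taken in electronic energy above the separated molecules at ωB97M-V/def2-TZVP//B3LYP-D3(BJ)/def2-SVP in the gas phase, came out 5.5 kcal/mol too large.

Now walk along each path to its saddle point. What does the calculation find for the two contacts that close the ring? In the optimised structures, C1-C8 at the transition state of path 1, 2.46 Å, is longer than C6-C7, 2.37 Å, and C1-C7 at the transition state of path 2, 2.26 Å, is shorter than C6-C8, 2.65 Å. Read those labels again: C1 reaches C8 on path 1 and C7 on path 2, and C6 reaches the remaining alkene carbon. How far along are the two paths at this point? The transition state is early in both paths. Both saddle points share one shape as well, s-cis: the oxygen of the carbonyl group on C8 lies on the same side of its bond to C8 as the double bond between C7 and C8.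

With both saddle points in view, how do the paths compare? Path 2 is favoured over path 1, of the paths computed. In the calculation, the barrier in electronic energy above the separated molecules at ωB97M-V/def2-TZVP//B3LYP-D3(BJ)/def2-SVP in the gas phase of path 2 lies 3.0 kcal/mol below that of path 1.

What tells the two saddle points apart? Next come the charges. The charges are IAO charges and the bond orders are of Wiberg's kind, in the IAO basis, at B3LYP-D3(BJ)/def2-SVP. Begin with the carbon that bears a single hydrogen, where the charge on C1 at the transition state of path 1, -0.08 e, and that at the transition state of path 2, -0.09 e, are about the same. Then turn to the alkene carbons. Path 2 has C7 with a charge of 0.08 e at the transition state of path 2 and C8 with a charge of -0.27 e. Path 1 has C7 with a charge of 0.04 e at the transition state of path 1 and C8 with a charge of -0.22 e.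

And the products? The reaction energy in electronic energy between the separate, relaxed molecules of the two sides at ωB97M-V/def2-TZVP//B3LYP-D3(BJ)/def2-SVP in the gas phase on path 1, -72.5 kcal/mol, is higher than that on path 2, -73.7 kcal/mol.

One more pair of barriers remains. The barrier in electronic energy above the separated molecules at B3LYP-D3(BJ)/def2-SVP in the gas phase on path 2, 2.3 kcal/mol, is lower than that on path 1, 5.2 kcal/mol.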